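`C[C@H:4]1[CH2:6][C:2](C2CC2)=[N:1]1`

A methyl group and one hydrogen sit on C4, and a cyclopropyl group sits on C2. C6, the ring neighbour of both, is a methylene carrying two hydrogens, and N1 carries no substituent. The reaction as drawn is `C[C@H:4]1[CH2:6][C:2](C2CC2)=[N:1]1>>C/[CH:4]=[N:1]/[C:2](C1CC1)=[CH2:6]`. The step drawn here, read from left to right, is a four-electron ring opening of a 1-azetine.

What exactly is the reactant, `C[C@H:4]1[CH2:6][C:2](C2CC2)=[N:1]1`? It is a four-membered ring of N1, C2, C6 and C4. C2-N1 is its one double bond, while N1-C4, C6-C4 and C6-C2 are single bonds. C4 is a stereocentre, drawn with one defined configuration. The cyclopropyl group is a second ring, of three carbons, joined to C2 by a single bond.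

Which bonds change between the labelled atoms? C6-C4 breaks, and this one break opens the four-membered ring. No new bond forms between atoms that were apart. C6-C2 rises to a double bond. N1-C4 rises to a double bond. C2-N1 drops to a single bond. No bond to the methyl group, to the cyclopropyl group or to a hydrogen changes.

What is new in the product, `[CH2:6]=[C:2](/[N:1]=[CH:4]/C)C1CC1`? It is an open chain with two new double bonds, joined through the single bond C2-N1. C4 now bears the methyl group and one hydrogen and is double-bonded to N1, and it is no longer a stereocentre. C6 is now a terminal methylene on C2, which still bears the cyclopropyl group.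

Counted from the reactant at its lowest located minimum: electronic energies, gas phase, geometries from B3LYP-D3(BJ)/def2-SVP throughout. This step's barrier reads 31.9 kcal/mol at B3LYP-D3(BJ)/def2-SVP and 30.4 kcal/mol at B3LYP-D3(BJ)/def2-TZVP, a move by -1.5 kcal/mol. Among the 328 steps of its class computed alike the median move is -1.3 kcal/mol; between -1.7 kcal/mol and -0.7 kcal/mol lie eight of ten: this step lies inside that span. What to allow for on a next step of this class computed alike: 0.6 kcal/mol around the barrier at B3LYP-D3(BJ)/def2-SVP with the class's median added, as in eight of ten or more of these steps. For this step the sum is 30.6 kcal/mol and the barrier at B3LYP-D3(BJ)/def2-TZVP 30.4 kcal/mol: 0.2 kcal/mol apart, within the allowance.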